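`CC(=O)O/[CH:4]=[CH:6]\[CH:2]=[CH2:9].N#C[C:5]#[C:3]C#N`

Study notes: one saddle point, several barriers. The ring to keep an eye on has six atoms, C4, C6, C2, C9, C5 and C3, and they belong to this step: `CC(=O)O/[CH:4]=[CH:6]\[CH:2]=[CH2:9].N#C[C:5]#[C:3]C#N>>CC(=O)O[C@H:4]1[CH:6]=[CH:2][CH2:9][C:5](C#N)=[C:3]1C#N`. The step drawn here, read from left to right, is a Diels-Alder reaction with an alkyne as the dienophile.

Reading the drawing from the left: the chain of the first molecule runs C4, C6, C2, C9, with an ester oxygen on C4 and a methylene end at C9. The second molecule has C5 and C3 joined by a triple bond, with a cyano group on each of them. C9-C5 forms and C4-C3 forms, so a six-membered ring closes in the product. On the right, C2-C6 rises to a double bond, while C9-C2 and C6-C4 drop to single bonds. C5-C3 stands as a triple bond on the left and as a double bond on the right.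

So how high is the saddle point between the two ends? Is that height one number at all, or does it depend on the kind of energy I quote? How far does each term move it, and where does the step end up?

The convention for everything below comes first: here the level is ωB97M-V/def2-TZVP//B3LYP-D3(BJ)/def2-SVP in the gas phase, energies are told in electronic energy and a barrier is measured from the separated molecules, save where something else is named. The starting figure is a barrier of 19.0 kcal/mol at ωB97M-V/def2-TZVP//B3LYP-D3(BJ)/def2-SVP in the gas phase, in electronic energy, above the separated molecules. Next on the ladder comes a barrier of 19.9 kcal/mol at ωB97M-V/def2-TZVP//B3LYP-D3(BJ)/def2-SVP in the gas phase, in electronic energy with zero-point energy, above the separated molecules. Seen as a shift, at B3LYP-D3(BJ)/def2-SVP in the gas phase, electronic energy with zero-point energy in place of electronic energy moves the barrier, counted from the separated molecules, by 0.9 kcal/mol: the two values count as about the same. The following rung holds a barrier of 19.2 kcal/mol at ωB97M-V/def2-TZVP//B3LYP-D3(BJ)/def2-SVP in the gas phase, in enthalpy, above the separated molecules. Seen the same way, at B3LYP-D3(BJ)/def2-SVP in the gas phase, enthalpy in place of electronic energy moves the barrier, counted from the separated molecules, by 0.2 kcal/mol: the two values count as about the same.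

What happens at the free-energy rung? Here the calculation has a barrier of 31.3 kcal/mol at ωB97M-V/def2-TZVP//B3LYP-D3(BJ)/def2-SVP in the gas phase, in free energy (harmonic, 1 atm), above the separated molecules. As a shift, at B3LYP-D3(BJ)/def2-SVP in the gas phase, free energy (harmonic, 1 atm) in place of electronic energy raises the barrier, counted from the separated molecules, by 12.3 kcal/mol.

How much hangs on the low modes? That rung carries a barrier of 32.0 kcal/mol at ωB97M-V/def2-TZVP//B3LYP-D3(BJ)/def2-SVP in the gas phase, in free energy (low modes after Grimme, 1 atm), above the separated molecules. Again as a shift, at B3LYP-D3(BJ)/def2-SVP in the gas phase, free energy (low modes after Grimme, 1 atm) in place of electronic energy raises the barrier, counted from the separated molecules, by 13.0 kcal/mol.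

One choice remains open, the reference state. The standard state of a free energy for dissolved species is a fixed reference concentration of each species, taken in place of a fixed reference pressure. With the harmonic treatment the figure is a barrier of 29.4 kcal/mol at ωB97M-V/def2-TZVP//B3LYP-D3(BJ)/def2-SVP in the gas phase, in free energy (harmonic, 1 M), above the separated molecules. With the Grimme treatment the figure is a barrier of 30.1 kcal/mol at ωB97M-V/def2-TZVP//B3LYP-D3(BJ)/def2-SVP in the gas phase, in free energy (low modes after Grimme, 1 M), above the separated molecules.

Where does the step lead? The step carries a -58.0 kcal/mol reaction energy at B3LYP-D3(BJ)/def2-SVP in the gas phase, in electronic energy, between the minima at the two ends of the path. It also carries a -65.7 kcal/mol reaction energy at ωB97M-V/def2-TZVP//B3LYP-D3(BJ)/def2-SVP in the gas phase, in electronic energy, between the minima at the two ends of the path.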